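`C[C@@H:3]([C:8](=O)O)[CH2:4]N`

Four atoms make up the ring in which the bonds change at the saddle point: C3, C4, H4 and C8. The starting material is `C[C@H:3]([CH2:4]N)[C:8](=O)O`, an amino acid with a methyl group and the acid group on C3 and the amino group on the neighbouring C4. With labels it reads `C[C@@H:3]([C:8](=O)O)[CH2:4]N`. The products are the enamine `C/C=C/N` and formic acid, `O=CO`.

Reading the drawn structures, the bookkeeping is simple. C3-C8 breaks, and the acid carbon leaves the chain. C4-H4 breaks, and that hydrogen ends up on the acid carbon, where C8-H4 forms. The bond left between the two chain carbons, C3-C4, rises to a double bond. So one bond forms, two bonds break, and the whole exchange runs around those four atoms at the saddle point.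

The saddle point and the minima on both sides were optimised at B3LYP-D3(BJ)/def2-SVP in the gas phase; every other level is a single point on those structures. Two questions are open for a chemist who wants to quote a number. How high is the climb to this saddle point? And how far does that number differ from one level to another?

A word on conventions comes before any energy: what follows is electronic energy at B3LYP-D3(BJ)/def2-SVP in the gas phase wherever nothing else is named, with each barrier counted from the minimum at the reactant end of the path. At the geometry's own level the step has a barrier in electronic energy above the minimum at the reactant end of the path at B3LYP-D3(BJ)/def2-SVP in the gas phase that comes to 72.5 kcal/mol. Leaving the dispersion term out, the calculation finds a barrier in electronic energy above the minimum at the reactant end of the path at B3LYP/def2-SVP//B3LYP-D3(BJ)/def2-SVP in the gas phase that comes to 72.9 kcal/mol. With the next level on the same structures comes a barrier in electronic energy above the minimum at the reactant end of the path at M06-2X/def2-TZVP//B3LYP-D3(BJ)/def2-SVP in the gas phase that comes to 76.1 kcal/mol. The final level in the set returns a barrier in electronic energy above the minimum at the reactant end of the path at ωB97M-V/def2-TZVP//B3LYP-D3(BJ)/def2-SVP in the gas phase that comes to 75.2 kcal/mol.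

Now the reaction energies, taken in the same order of levels. The geometry's own level has a reaction energy in electronic energy between the minima at the two ends of the path at B3LYP-D3(BJ)/def2-SVP in the gas phase that comes to 19.8 kcal/mol. Then comes a reaction energy in electronic energy between the minima at the two ends of the path at B3LYP/def2-SVP//B3LYP-D3(BJ)/def2-SVP in the gas phase that comes to 18.4 kcal/mol. After that the step shows a reaction energy in electronic energy between the minima at the two ends of the path at M06-2X/def2-TZVP//B3LYP-D3(BJ)/def2-SVP in the gas phase that comes to 21.3 kcal/mol. The series closes with a reaction energy in electronic energy between the minima at the two ends of the path at ωB97M-V/def2-TZVP//B3LYP-D3(BJ)/def2-SVP in the gas phase that comes to 22.2 kcal/mol.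

What remains is each shift of the barrier against the geometry's own level. As for dispersion, at B3LYP-D3(BJ)/def2-SVP, in electronic energy, the D3(BJ) dispersion term moves the barrier, counted from the minimum at the reactant end of the path, by 0.4 kcal/mol, which counts as about the same. Set against B3LYP-D3(BJ)/def2-SVP, M06-2X/def2-TZVP//B3LYP-D3(BJ)/def2-SVP raises the barrier, counted from the minimum at the reactant end of the path, by 3.7 kcal/mol, both in electronic energy in the gas phase. Set against B3LYP-D3(BJ)/def2-SVP, ωB97M-V/def2-TZVP//B3LYP-D3(BJ)/def2-SVP raises the barrier, counted from the minimum at the reactant end of the path, by 2.7 kcal/mol, both in electronic energy in the gas phase.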